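What happens in this step, and how far does its barrier depend on the kind of calculation behind it?

Begin with the drawing: `CC(C)C[CH2:1][C:2](=O)[CH:8]=[N+:7]=[N-:3]>>CC(C)C[CH2:1][CH:8]=[C:2]=O.[N:7]#[N:3]`. The step drawn here, read from left to right, is a Wolff rearrangement. Take the left-hand side group by group. The carbonyl carbon C2 bears its oxygen and two carbon neighbours. One neighbour is C1, a methylene carbon joined to a second methylene, and that one ends in a carbon with two methyl groups. The other neighbour is C8, which carries one hydrogen and the diazo group: C8 is bonded to N7, and N7 is bonded to the terminal N3. As drawn, N7 has a formal plus charge and N3 a formal minus charge. The C8-N7 and N7-N3 bonds are both drawn double, while C1-C2 and C2-C8 are drawn single.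

Now the changes. Two bonds break in this step: C1-C2 and C8-N7. One new bond forms: C1-C8. The alkyl chain has left the carbonyl carbon C2 and stands on C8, the carbon that has lost its nitrogen. C2-C8 rises to a double bond. The organic product, `CC(C)C[CH2:1][CH:8]=[C:2]=O`, is a ketene: C2 now bears the oxygen and C8 through two double bonds, and C8 bears C1 and its one hydrogen. N7 and N3 leave as dinitrogen, `N#N`, joined by a triple bond, and both formal charges are gone. The branched end of the chain and the oxygen stay outside the list of changing bonds.

Barriers from the reactant at its lowest located minimum, in electronic energy, in the gas phase, on geometries optimised at B3LYP-D3(BJ)/def2-SVP. 43.9 kcal/mol at B3LYP/def2-SVP, 43.1 kcal/mol at B3LYP-D3(BJ)/def2-SVP: this step's barrier moves by -0.8 kcal/mol between the two. That move has a median of 0.0 kcal/mol in its class (97 steps computed alike) and runs from -0.7 kcal/mol to +0.8 kcal/mol in eight of ten: this step lies under the lower end of that span. A small median move, 0.0 kcal/mol: on a next step of this class computed alike allow for 0.8 kcal/mol around the barrier at B3LYP/def2-SVP with the median added: so near the sum came to the barrier at B3LYP-D3(BJ)/def2-SVP in eight of ten or more of these steps. Tried on this step: 43.9 kcal/mol expected, 43.1 kcal/mol found at B3LYP-D3(BJ)/def2-SVP: off by 0.8 kcal/mol, inside the allowance. B3LYP-D3(BJ)/def2-SVP puts this step's barrier too high: on the same geometries ωB97M-V/def2-TZVP gives 34.2 kcal/mol.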